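What sits on the reacting atoms in `Clc1ccccc1C[N:2]1CC=C(c2nc3ccccc3s2)CC1.CNC(=O)[CH2:7][Cl:6]>>CNC(=O)[CH2:7][N@@+:2]1(Cc2ccccc2Cl)CC=C(c2nc3ccccc3s2)CC1.[Cl-:6]`? N2 is a ring nitrogen with three carbon neighbours: two ring carbons and the benzylic methylene of an ortho-chlorobenzyl group. C7 is a methylene carbon that carries Cl6 and the carbonyl carbon of a methylamide group. Two bonds have to change: N2-C7 forms and C7-Cl6 breaks. The step drawn here, read from left to right, is a displacement of halide from an alkyl halide by a tertiary amine.

What can be inferred before any calculation? The forecaster pictured N2 attacking C7 from the back side, with chloride departing. It reasoned that separating charge would cost energy. It thought that the carbonyl next to C7 should lower the barrier. It expected the groups around N2 to add some cost of their own. The forecaster expected C7-Cl6 to be stretched well beyond its normal length. The forecaster expected N2-C7 to stay clearly longer than the final bond, with those groups and the carbonyl keeping it from being shorter.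

None of that can be trusted until the saddle point has been examined. How long are the two bonds there? The optimised structure has N2-C7 at 2.02 Å and C7-Cl6 at 2.32 Å at the transition state. The forecast of 2.02 Å for N2-C7 was exactly right, which counts as a hit. On the breaking bond, the forecast of 2.35 Å for C7-Cl6 was 0.03 Å too long, which counts as a hit.

Against which lengths are these to be read? The calculation sets C7-Cl6 measuring 1.79 Å at the reactant end of the path beside N2-C7 measuring 1.51 Å at the product end of the path.

How much bonding do the two distances represent? Bond orders are Wiberg bond orders from GFN2-xTB and charges are GFN2-xTB charges, on the potential's geometries. The saddle point carries N2-C7 with a bond order of 0.37 at the transition state and C7-Cl6 with a bond order of 0.50.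

Which partner gives electrons? The substrate has given up charge at the transition state, and the chloroacetamide has taken up charge at the transition state.

One question remains: how high is the barrier? Unless the sentence names something else, read every energy as electronic energy from OrbMol v2 in the gas phase and every barrier as measured from the complex of the two partners. The level is a learned one: OrbMol v2, a neural network potential that copies ωB97M-V/def2-TZVPD; only one starting conformer was followed. The calculation arrives at a 32.4 kcal/mol barrier. The blind forecast of 22.0 kcal/mol for the barrier was 10.4 kcal/mol too low.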